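Working blind, the forecaster had the drawn structures, the bonds that change and the question asked, and it had no number of the calculation. The reaction as drawn is `CC1=C(c2ccc(O)cc2)[C@@H](CC)c2cc[c:6](O)[cH:5][c:9]21.[CH3:3]>>c1c(O)ccc(c1)C1[C@@H](CC)C2C=C[C:6](O)[C@H:5]([CH3:3])[C:9]=2C=1C`. What happens here is an attack of a small carbon radical on a carbon of a six-membered aromatic ring. In the substrate C5 carries one hydrogen and stands between C6, which bears a hydroxyl group, and C9, a ring-fusion carbon. The new bond C5-C3 joins that carbon to the methyl radical, and C5-C6 and C9-C5 each drop to a single bond in the product as drawn. As drawn, the product carries its unpaired electron on C6.

The forecaster reasoned from methyl addition to benzene as its reference. The forecaster argued that the new carbon-carbon bond should more than pay for the lost ring stabilization, so the transition state should come early. The forecaster expected C5-C3 to be long at that transition state. The forecaster thought that the lone pair of the hydroxyl group on C6 would stabilize the developing radical. The forecaster reasoned that the unpaired electron could spread from C9 into the conjugated double bond of the five-membered ring, and that this would lower the barrier by another small amount. The forecaster assumed that the methyl radical would meet only a hydrogen at C5. It also expected a weak attraction between the radical and the large ring system to lower the energy a little further. The forecaster concluded that the barrier should lie a bit below that of the benzene case.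

The zero is the separate molecules, in gas-phase electronic energy. A neural network potential named OrbMol v2 yielded the energies and geometries. Methyl addition at C5 has a barrier of 7.5 kcal/mol. The blind forecast of 7.0 kcal/mol for the barrier lies 0.5 kcal/mol under the calculated value. The overall step has a -19.0 kcal/mol reaction energy between the separated, relaxed molecules of the two sides. One starting conformer underlies the barrier.

The geometry comes next, beginning with the two ring bonds at the attacked carbon. The calculation shows C5-C6 at 1.39 Å at the reactant end of the path, C5-C6 at 1.41 Å at the saddle and C5-C6 at 1.50 Å at the path's product end. The other ring bond shows C9-C5 measuring 1.39 Å at the path's reactant end, C9-C5 at 1.41 Å in the transition structure and C9-C5 at 1.50 Å at the product end of the path. The new bond measures C5-C3 at 1.55 Å at the path's product end and C5-C3 at 2.22 Å at the transition state. The guess of 2.29 Å for C5-C3 is 0.07 Å longer than the calculated value. The potential approximates ωB97M-V with def2-TZVPD. The energy of the separated reactants was raised by four tenths of a kcal/mol, a correction fitted to DFT on similar steps.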